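Note to self on what the forecaster could see: the drawn structures, the list of bonds that change, the method and the medium. What it could not see: any computed length, bond order or energy.

The reaction is `C[C@H]1[NH:1][C@H:2]1[CH2:6][CH:4]=[O:9]>>[O+:9]#[C-:4].C[C@@H]([NH2:1])[CH:2]=[CH2:6]`. The reactant `C[C@H]1[NH:1][C@H:2]1[CH2:6][CH:4]=[O:9]` has a three-membered ring containing N1 and C2, and C2 carries the methylene C6, which carries the aldehyde carbon C4 with H4 and O9. Between the reactant and the products N1-H4 forms. C4-H4 breaks, N1-C2 breaks and C6-C4 breaks. C2-C6 rises to a double bond, and C4-O9 rises to a triple bond. The products are `[C-]#[O+]` and `C=C[C@@H](C)N`. At the saddle point the reacting atoms form a ring of five atoms.

On the barrier, the forecaster reasoned that three sigma bonds have to break in one event. It reasoned that the five-membered arrangement would force a bent hydrogen transfer with poor alignment. The forecaster judged the formyl hydrogen to be neither acidic nor strongly hydridic. Plain decarbonylation of an aldehyde was expected to be very costly. The forecaster thought that the lone pair on nitrogen as acceptor and the ring bond as leaving group should bring that cost down considerably. It also expected the functional to underestimate barriers of this kind somewhat.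

On the look of the transition state, the forecaster expected energy to be released on opening the small ring, so the saddle point should lie on the reactant side. The breaking bond to H4 was expected to be stretched only moderately, and the new contact from nitrogen to H4 should still be long. The guess for the transition state was early.

Bond orders (Wiberg, IAO basis) and IAO charges are ours, at B3LYP-D3(BJ)/def2-SVP on the geometries of the data set of Grambow, Pattanaik and Green, as is any energy named at that level. The saddle point and the energies at B97-D3/def2-mSVP are that set's own: electronic energies in the gas phase, each side as the set optimised it, the molecules of a side together as one complex. The set checked that the motion of the imaginary mode fits the bonds that change, and it reports no path followed down from the saddle point.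

Geometry comes before the energies. For the bond that gives up the hydrogen, the optimised structures have C4-H4 measuring 1.12 Å in the reactant and C4-H4 measuring 1.28 Å at the transition state. The forecast of 1.25 Å for C4-H4 came out 0.03 Å too short, which counts as a hit. On the receiving side, the saddle point shows N1-H4 measuring 1.41 Å, to set beside N1-H4 measuring 1.03 Å in the products' complex. For that contact, the blind forecast of 1.55 Å for N1-H4 at the transition state came out 0.14 Å too long, which counts as a hit.

The two heavy-atom bonds: N1-C2 goes with N1-C2 measuring 1.48 Å in the reactant and N1-C2 measuring 2.16 Å at the transition state. The other one has C6-C4 measuring 1.51 Å in the reactant and C6-C4 measuring 1.77 Å at the transition state. In bond orders, the bond order of C6-C4 at the transition state, 0.65, is larger than that of N1-C2, 0.44. The mode at the saddle point has a single imaginary frequency of 1195i cm-1.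

Now the energies. The reaction as a whole comes with a -2.9 kcal/mol reaction energy. For the way back there is a reverse barrier above the products' complex that comes to 46.2 kcal/mol. In the forward direction the calculation finds a 43.2 kcal/mol barrier above the reactant. On this height, the blind forecast of 57.0 kcal/mol for the barrier came out 13.8 kcal/mol too high.

How far has each bond come at the saddle point? For the hydrogen transfer, N1-H4 stands at 38% of its change in bond order at the transition state, and C4-H4 stands at 37% of its change in bond order. At the transition state, N1-H4 and C4-H4 are about equally far along. For the skeleton, N1-C2 stands at 57% of its change in bond order at the transition state, and C6-C4 stands at 35% of its change in bond order. The four forming and breaking bonds have made 42% of their change in bond order on average. As to where that puts the saddle point, the blind forecast that the transition state would be early does not hold: the saddle point is central. A second calculation, at the more reliable ωB97M-V/def2-TZVP//B3LYP-D3(BJ)/def2-SVP, gives this step a forward barrier of 58.5 kcal/mol.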